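The bonds to be made and broken are read from `c1coc([C@H:6]2[C@H:3]3[CH:8]=[CH:10][C@H:1]([CH:5]=[CH:9]3)[CH2:11]2)c1>>[cH:10]1[cH:8][cH:3][cH:9][cH:5][cH:1]1.c1coc([CH:6]=[CH2:11])c1`: C3-C6 and C1-C11 break, and no pair of unjoined atoms becomes bonded. The step drawn here, read from left to right, is a retro-Diels-Alder loss of an alkene from a bicyclooctadiene to an arene. The reactant has C3 and C1 as its two bridgeheads, each with one hydrogen, and three two-carbon bridges join them. C8 and C10 form one bridge, joined by a double bond; C9 and C5 form the second, also joined by a double bond; C6 and C11 form the third, joined by a single bond. C6 carries one hydrogen and a furan ring, attached through the ring carbon next to the oxygen, while C11 is a methylene carbon with two hydrogens. Two molecules stand on the product side. One is benzene, built from both bridgeheads and the two unsaturated bridges. The other is a vinylfuran, whose vinyl carbons are C6 and C11, and C11-C6 rises to a double bond. C3-C8, C3-C9, C10-C1 and C1-C5 are single bonds in the reactant and gain double-bond character in the benzene ring. C8-C10 and C5-C9, double in the reactant, stand in that ring as bonds of the same drawn kind as those four. Only the level of the energy changes: the geometries are those of B3LYP-D3(BJ)/def2-SVP; each reaction energy is taken between the separate, relaxed molecules of the two sides; electronic energies in the gas phase are used throughout. This step's reaction energy reads -19.5 kcal/mol at B3LYP/def2-SVP and -10.2 kcal/mol at B3LYP-D3(BJ)/def2-SVP, a shift of +9.3 kcal/mol. For this class (149 counted steps), shifts run from +7.2 kcal/mol to +9.4 kcal/mol in eight cases of ten, with a median of +8.0 kcal/mol; this step, one of those counted, lies inside that span. With a further step of this class in hand, the estimate of the reaction energy at B3LYP-D3(BJ)/def2-SVP is the value at B3LYP/def2-SVP plus 8.0 kcal/mol; the margin is 1.4 kcal/mol (how far the span above reaches from its median); such a margin covers the move from one level to the other and says nothing of the error left at the second. On this step: -19.5 kcal/mol plus 8.0 kcal/mol gives -11.5 kcal/mol; the calculation at B3LYP-D3(BJ)/def2-SVP has -10.2 kcal/mol; 1.3 kcal/mol apart, inside the margin.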